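The forecaster had the two structures, the bonds that change, the level, the medium and the questions asked of this step in front of it. It saw no number of the calculation. The reaction as drawn is `O=C1CC[N+:6](=[CH2:5])[N-:7]1.CCOC(=O)[C:2]#[CH:3]>>CCOC(=O)[C:2]1=[CH:3][CH2:5][N:6]2CCC(=O)[N:7]21`.

As drawn, from left to right, this step is a 1,3-dipolar cycloaddition of an azomethine imine to an alkyne. Partner A is `[CH2:5]=[N+:6]1CCC(=O)[N-:7]1`, which bears C5, N6 and N7, and partner B is `[CH:3]#[C:2]C(=O)OCC`, which bears C2 and C3. In partner A the methylene carbon C5 is double-bonded to the positively charged N6, and N6 is bonded to the negatively charged N7, which sits in the ring beside the carbonyl group. In partner B the ester group stands on C2, and C3 carries a hydrogen. Two bonds form, C5-C3 and N7-C2, and C5-N6 drops to a single bond. The carbon-carbon triple bond of partner B is drawn as a double bond in the product, with the ester group still on C2. The carbonyl group and the two ring methylene groups of partner A stay in place as drawn. The product holds two five-membered rings that share a nitrogen-nitrogen bond.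

The forecaster reasoned that N7 should be the main nucleophilic site and that C3 should be the most electrophilic alkyne carbon. It reasoned that joining N7 to C2 would leave the best donor and acceptor sites unpaired, and that this mismatch would give a fairly balanced transition state. The forecaster expected C5-C3 to be somewhat more advanced, reasoning that C3 should be the better electrophile and mistaking C5 for the harder terminus, which in this dipole is the negatively charged N7. It concluded that C5-C3 would be the shorter partial bond and N7-C2 the longer one. The forecaster reasoned that a reactive dipole and an activated alkyne should ease the electronic barrier, and that the entropic penalty of joining two molecules should weigh on the free energy. It expected a strongly exothermic step, so the transition state should come early, with both forming bonds still long and the alkyne only slightly bent.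

Now the geometry of the saddle point. The optimised structure has C5-C3 at 2.07 Å at the transition state. The forecast of 2.20 Å for C5-C3 was 0.13 Å too long, which counts as a hit. The other forming bond comes in with N7-C2 at 2.50 Å. The forecast of 2.35 Å for N7-C2 was 0.15 Å too short, which counts as a hit. The path closes with C5-C3 at 1.51 Å at the product end of the path and N7-C2 at 1.40 Å.

Bond orders are Wiberg bond orders in the IAO basis, at B3LYP-D3(BJ)/def2-SVP. How far have the forming bonds come at the saddle point? The structure there carries a C5-C3 bond order of 0.40 at the transition state and an N7-C2 bond order of 0.18. The multiple bonds of the two partners stand at a C5-N6 bond order of 1.36 and a C3-C2 bond order of 2.47. C5-C3 has covered 39% of the way to its product bond order, and N7-C2 has covered 17% of the way to its product bond order. By both bond lengths and bond orders, the transition state is less balanced than the forecaster expected. On average the two forming bonds stand at 28% of their change in bond order. The blind forecast that the transition state would be early holds: this is an early transition state.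

What do the orbitals of the two partners look like? Partner A has the HOMO of partner A at -6.2 eV at B3LYP-D3(BJ)/def2-SVP and the LUMO of partner A at -1.7 eV at B3LYP-D3(BJ)/def2-SVP. Partner B has the HOMO of partner B at -7.8 eV at B3LYP-D3(BJ)/def2-SVP and the LUMO of partner B at -1.3 eV at B3LYP-D3(BJ)/def2-SVP. On the pairing of these orbitals, the gap from the HOMO of partner B to the LUMO of partner A at B3LYP-D3(BJ)/def2-SVP, 6.1 eV, is larger than the gap from the HOMO of partner A to the LUMO of partner B at B3LYP-D3(BJ)/def2-SVP, 4.9 eV.

Energies come next. What follows is free energy (harmonic, 1 M) at PBE0-D3(BJ)/def2-TZVP on geometries from B3LYP-D3(BJ)/def2-SVP in the gas phase, with each barrier counted from the separated molecules, wherever nothing else is named. The saddle point asks for 10.4 kcal/mol of electronic energy to distort partner A into its transition-state shape at B3LYP-D3(BJ)/def2-SVP in the gas phase. Partner B needs 9.4 kcal/mol of electronic energy to distort partner B into its transition-state shape at B3LYP-D3(BJ)/def2-SVP in the gas phase. Against these stands an electronic interaction energy of -20.9 kcal/mol between the two distorted partners at the transition state at B3LYP-D3(BJ)/def2-SVP in the gas phase. Across the whole step the calculation has a -47.4 kcal/mol reaction energy between the separate, relaxed molecules of the two sides, in free energy (harmonic, 1 M) at PBE0-D3(BJ)/def2-TZVP//B3LYP-D3(BJ)/def2-SVP in the gas phase. For the height of the saddle point it arrives at a barrier of 13.9 kcal/mol above the separated molecules, in free energy (harmonic, 1 M) at PBE0-D3(BJ)/def2-TZVP//B3LYP-D3(BJ)/def2-SVP in the gas phase. The blind forecast of 22.0 kcal/mol for the barrier in free energy (harmonic, 1 M) above the separated molecules at PBE0-D3(BJ)/def2-TZVP//B3LYP-D3(BJ)/def2-SVP in the gas phase was 8.1 kcal/mol too high.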